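Student: What has to happen to the bonds in `FC(F)(F)c1cccc([C:5]2=[CH:4][CH2:3][C:9](=[O:7])[CH2:2]2)c1>>[O+:7]#[C-:9].FC(F)(F)c1cccc([C:5]([CH:4]=[CH2:3])=[CH2:2])c1`, and how high is the barrier of this step?

Tutor: Two bonds have to break, C3-C9 and C2-C9, and no new link between atoms has to be made. As drawn, from left to right, this step is a cheletropic loss of carbon monoxide from a cyclic ketone to a diene.

The reactant is a cyclopentenone: a five-membered ring of C5, C4, C3, C9 and C2, with C9 as the carbonyl carbon, double-bonded to O7. The ring double bond is C4-C5. C9 bears no hydrogen, and its neighbours in the ring are the two methylene carbons C3 and C2. Each of these carries two hydrogens and no substituent. Their other neighbours differ. C3 is bonded to C4, which bears one hydrogen. C2 is bonded to C5, which bears no hydrogen and carries the aryl group: a phenyl ring with a trifluoromethyl group meta to the point of attachment.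

With C3-C9 and C2-C9 broken, C9 and O7 depart as carbon monoxide, the smaller product, in which C9-O7 is drawn triple instead of double. In the carbon skeleton left behind, C3-C4 rises to a double bond, C5-C2 rises to a double bond, and C4-C5 drops to a single bond. The ring is gone: the new molecule is an open-chain diene with C2 and C3 as its methylene ends and the aryl group on C5. The drawing shows no bond changing in the aryl ring or the trifluoromethyl group.

Counted from the reactant at its lowest located minimum: electronic energies, gas phase, geometries from B3LYP-D3(BJ)/def2-SVP throughout. 55.8 kcal/mol at B3LYP/def2-SVP, 54.6 kcal/mol at B3LYP-D3(BJ)/def2-SVP: this step's barrier moves by -1.2 kcal/mol between the two. For that change the class's median is -1.1 kcal/mol over 378 steps computed alike; eight of ten lie between -1.8 kcal/mol and -0.6 kcal/mol; this step lies inside that span. A next step of this class computed alike: its barrier at B3LYP/def2-SVP plus the class's median, give or take 0.7 kcal/mol, is what to expect at B3LYP-D3(BJ)/def2-SVP: it held in eight of ten or more of these steps. For this step too the sum came within the allowance: 54.7 kcal/mol, 0.1 kcal/mol from its barrier at B3LYP-D3(BJ)/def2-SVP.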